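Look at the two molecules as they are drawn. The first is `C[N:6]=[O:8]`: a methyl group sits on N6, and N6 is doubly bonded to O8. The second is `O=[C:5]1[NH:2]OC1=O`, a ring of four atoms. In it N2 carries a hydrogen and is bonded to a ring oxygen on one side and to the carbonyl carbon C5 on the other. Next to C5 stands a second carbonyl carbon, which is bonded to the ring oxygen. The product is `C[N:6]1[NH:2]OC(=O)[C:5](=O)[O:8]1`, a ring of six atoms. What has to happen to get there? N6-N2 forms, C5-O8 forms, and N2-C5 breaks. The nitroso unit is thus set between N2 and C5. N6-O8, drawn double at the start, drops to a single bond.

Before any numbers, listen to someone who saw only these structures. The forecaster reasoned that attack of O8 on C5 should open the sequence, since that would make C5 tetrahedral. It reasoned that N2-C5 would then give way as the carbonyl group re-forms. The forecaster thought that N2 would have to be released before it could reach N6, so the N6-N2 closure was expected to trail the cleavage. The forecaster expected that the path would run in two stages. It reasoned that an addition with fragmentation would be followed by a ring closure. The forecaster judged that the transition state would be central. On the height of the climb, the forecaster argued that O8 should be a poor nucleophile and that N2 should be a poor leaving group, and it set its guess for the barrier from that.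

Now walk the path with me. Two conventions are needed: what follows is electronic energy at B3LYP-D3(BJ)/def2-SVP in the gas phase wherever nothing else is named, with each barrier counted from the complex of the two partners, and bond orders are Wiberg bond orders in the IAO basis.

Where do the four reacting atoms stand at the top of the climb? Watch all three forming or breaking bonds of that four-atom ring at once: 25% into the stretch of the path in which the bonds change, the electronic energy at B3LYP-D3(BJ)/def2-SVP in the gas phase stands at 35.0 kcal/mol above the complex of the two partners; N6-N2 is 1.84 Å long (bond order 0.51), C5-O8 is 2.02 Å long (0.26), N2-C5 is 1.69 Å long (0.64). As for the saddle itself, the transition state comes at 26% of the stretch of the path in which the bonds change. On its position: the blind forecast that the transition state would be central does not hold: judged by how far the bond changes have come, the transition state is early.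

How high is it? The path's own level gives a 35.0 kcal/mol barrier in electronic energy above the complex of the two partners at B3LYP-D3(BJ)/def2-SVP in the gas phase. A single-point energy on the same geometry yields a 39.8 kcal/mol barrier in electronic energy above the complex of the two partners at ωB97M-V/def2-TZVP//B3LYP-D3(BJ)/def2-SVP in the gas phase. Regarding the height, the blind forecast of 30.0 kcal/mol for the barrier in electronic energy above the complex of the two partners at B3LYP-D3(BJ)/def2-SVP in the gas phase came out 5.0 kcal/mol too low.

Which of the two new bonds sets the pace? Of these two, along the path C5-O8 lags behind N6-N2. So the guess that attack of O8 on C5 would open the sequence does not hold. And the cleavage against the nitrogen-nitrogen closure? The blind forecast that N2-C5 would change before N6-N2 along the path has the numbers leaning against it: near the saddle they put N6-N2 ahead, though not by enough on every measure for a firm call. As to the shape of the path, the forecast that the path would run in two stages does not hold: along the path the bonds change in one stage.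

Finally, go to the product end and look at the same three bonds in the finished six-membered ring: 100% into the stretch of the path in which the bonds change, the electronic energy at B3LYP-D3(BJ)/def2-SVP in the gas phase stands at 9.4 kcal/mol below the complex of the two partners; N6-N2 is 1.45 Å long (bond order 0.99), C5-O8 is 1.38 Å long (0.97), N2-C5 is 2.29 Å long (0.05).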